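Which bonds have to be made and broken here, atom by atom? Read them off the labels: `CC(C)O/C=[C:3]1\[CH2:7][C:2](=O)[O:4]1>>CC(C)OC=[C:3]=[O:4].O=[C:2]=[CH2:7]`. As drawn, from left to right, this step is a [2+2] cycloreversion of a 4-alkylidene beta-lactone to two ketenes.

Start with what you have on the left. The reactant is one molecule built on a four-membered ring, a lactone. The ring atoms in order are O4, C2, C7 and C3, with C3 bonded back to O4. What hangs on that ring? C2 carries the carbonyl oxygen, C7 carries two hydrogens, and C3 carries an exocyclic double bond to a carbon with one hydrogen. That carbon bears the isopropoxy group through its oxygen. Now look to the right, where you find two molecules: isopropoxyketene, which holds C3 and O4, and ketene itself, which holds C2, C7 and the carbonyl oxygen. Which bonds are gone? C7-C3 breaks and C2-O4 breaks, and these are opposite sides of the ring. Which are new? You meet no pair of atoms bonded on the right that stood apart on the left. C7-C2 rises to a double bond, and O4-C3 rises to a double bond. On the right, C3 has double bonds to O4 and to the carbon bearing the isopropoxy group, and C2 has double bonds to C7 and to the carbonyl oxygen.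

By reaction energy is meant the difference between the separate, relaxed molecules of the two sides; the energies are electronic, in the gas phase; one set of geometries, optimised at B3LYP-D3(BJ)/def2-SVP, serves both levels. From B3LYP-D3(BJ)/def2-SVP to B3LYP-D3(BJ)/def2-TZVP this step's reaction energy goes from 36.9 kcal/mol to 30.4 kcal/mol, a shift of -6.5 kcal/mol. Over 54 counted steps of this class, the median shift is -6.3 kcal/mol, with eight of ten between -7.4 kcal/mol and -6.0 kcal/mol; this step is among those counted and lies inside that span. For a further step of this class, the class's rule gives that step's reaction energy at B3LYP-D3(BJ)/def2-TZVP as the one at B3LYP-D3(BJ)/def2-SVP less 6.3 kcal/mol, allowing 1.1 kcal/mol (how far that span reaches from its median); the margin is on the shift between the two levels alone, not on how accurate either level is. This step by the rule: 36.9 kcal/mol less 6.3 kcal/mol comes to 30.6 kcal/mol; the calculation at B3LYP-D3(BJ)/def2-TZVP has 30.4 kcal/mol; the difference, 0.2 kcal/mol, is inside the margin. This step's reaction energy is better taken from ωB97M-V/def2-TZVP, which on the same geometries gives +36.3 kcal/mol.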